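`[CH2:4]=[NH+:6][CH2-:7].Clc1ccc([C:8]#[CH:2])cc1>>Clc1ccc([C:8]2=[CH:2][CH2:4][NH:6][CH2:7]2)cc1`

`[CH2:4]=[NH+:6][CH2-:7].Fc1c(F)c(F)c([C:8]#[CH:2])c(F)c1F>>Fc1c(F)c(F)c([C:8]2=[CH:2][CH2:4][NH:6][CH2:7]2)c(F)c1F`

Taken from left to right as drawn, the one reaction is a 1,3-dipolar cycloaddition of an azomethine ylide to an alkyne and so is the other.

The single change between the two structures is the group on C8: a 4-chlorophenyl group in the 4-chlorophenyl member, a pentafluorophenyl group in the pentafluorophenyl member. One ring carbon of the first group bears a chlorine atom, and five ring carbons of the second bear fluorine atoms. The left-hand side of each reaction holds two molecules. One is the azomethine ylide, the same in both members: the methylene carbon C4 is double-bonded to N6, which bears a hydrogen and a positive formal charge, and N6 is bonded to C7, a methylene carbon with a negative formal charge. The other is an alkyne, in which C2 bears a hydrogen and is triple-bonded to C8. The right-hand side of each reaction holds one neutral molecule, with a five-membered ring of C2, C4, N6, C7 and C8. Two new bonds stand there: C4-C2 forms and C7-C8 forms. No link between two atoms is gone as drawn: C4-N6 drops to a single bond, and C2-C8, triple on the left-hand side, is a double bond on the right-hand side. On both sides the changed group is attached directly to C8, an atom whose bonds change. The chlorine atom and the fluorine atoms stand further off, on the ring of that group.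

A reaction energy is, for both members, the difference between the separate, relaxed molecules of the two sides, left-hand side subtracted from right-hand side; the four numbers rest on the structures optimised at B3LYP-D3(BJ)/def2-SVP; gas phase and electronic energy are common to the four reaction energies; lower means further towards the negative; at 1.0 kcal/mol or less apart, two reaction energies are too close to call.

Taken at B3LYP-D3(BJ)/def2-SVP, the reaction energy is -83.3 kcal/mol in the 4-chlorophenyl member's case and -85.2 kcal/mol in the pentafluorophenyl member's: the pentafluorophenyl member is lower in reaction energy by 1.9 kcal/mol.

The 4-chlorophenyl member has a reaction energy of -87.6 kcal/mol at ωB97M-V/def2-TZVP, the pentafluorophenyl member one of -88.8 kcal/mol; the two differ by 1.2 kcal/mol, with the pentafluorophenyl member the lower.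

On paper, the pentafluorophenyl member's reaction forwards and the 4-chlorophenyl member's backwards add up to an exchange, whose energy is the pentafluorophenyl member's reaction energy less the 4-chlorophenyl member's.

Putting ωB97M-V/def2-TZVP in place of B3LYP-D3(BJ)/def2-SVP shifts the 4-chlorophenyl member's reaction energy by -4.3 kcal/mol and the pentafluorophenyl member's by -3.6 kcal/mol; the difference was -1.9 kcal/mol and becomes -1.2 kcal/mol: a change of 0.7 kcal/mol.

Within the class (545 counted pairs from 374 reactions), by size, reaction energies shift by 3.6 kcal/mol in the median and differences change by 0.8 kcal/mol; eight in ten differences change by no more than 1.9 kcal/mol; a lower member can be named at B3LYP-D3(BJ)/def2-SVP in 468 pairs: at ωB97M-V/def2-TZVP the same member is lower in 447, the other in none, and the call is too close in 21; this pair was itself counted.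

Given a further pair from this class, the difference at B3LYP-D3(BJ)/def2-SVP serves as the estimate at ωB97M-V/def2-TZVP, to within 1.9 kcal/mol eight times out of ten; the lower member stays the lower in 447 of 468 pairs that can be ranked; for a single reaction energy the median shift is 3.6 kcal/mol, two times the difference's 0.8 kcal/mol or more; what is measured is the change of level, not the error of either level.

This pair: a change of 0.7 kcal/mol in the difference, within the 1.9 kcal/mol that covers eight pairs in ten; at B3LYP-D3(BJ)/def2-SVP as at ωB97M-V/def2-TZVP, the lower reaction energy belongs to the pentafluorophenyl member.

How often such an estimate holds was counted on some computed cases of the class; for further cases it may hold less often.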